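`O=[S:1]([NH:6][c:9]1ccc[cH:8][c:7]1-[c:11]1[cH:5]c(OC)c(c[c:2]1[O:10]C)/C=C/C(=O)c1ccc(F)cc1)(C)=O`

Two benzene rings, joined by a single bond from C7 to C11, form the core of this molecule: `O=[S:1]([NH:6][c:9]1ccc[cH:8][c:7]1-[c:11]1[cH:5]c(OC)c(c[c:2]1[O:10]C)/C=C/C(=O)c1ccc(F)cc1)(C)=O`. The ring holding C7 carries a methanesulfonamide group, with N6 bonded to S1 and S1 bearing a methyl group and two oxygens. The ring holding C11 carries two methoxy groups and an arm in which an alkene leads to a ketone and on to a para-fluorophenyl ring. The moving part is the bond C7-C11, about which the rings turn; no bond forms or breaks, and one drawing serves for both the start and the end. The motion is the passage of two joined aromatic rings through one plane. Next to the axis, C9 bears a nitrogen substituent, C8 bears a hydrogen, C2 bears a methoxy group and C5 bears a hydrogen. Structures and energies are those of OrbMol v2, which is a neural network potential.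

The forecaster began from the fact that each ring carried one large neighbour to the moving bond, and that the flat form in question set these groups on opposite sides, with the methoxy on C2 squeezing past H8 while the sulfonamide nitrogen on C9 squeezed past H5. That gave two simultaneous clashes of a substituent against a hydrogen, and the methoxy side was judged the cheaper of the pair, its oxygen being small and its methyl free to point away. The nitrogen side was thought to cost somewhat more, as the sulfonyl group had to tilt out of the ring plane. Splaying of the bond angles at C7 and C11 and bending of the rings were taken to relieve part of this strain. The starting minimum was pictured as held by a hydrogen bond from the sulfonamide hydrogen to O10 or to the face of the other ring, a contact open only to strongly twisted rings and lost in the flat form, with only partial compensation from any contact with H5. Summing these costs and subtracting some relaxation gave the forecaster a single estimate for the barrier. The arm with the fluorophenyl ring was set aside as a remote spectator, and the starting twist was placed somewhat short of perpendicular, tightened by conjugation and the internal hydrogen bond.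

The calculation followed this motion from one minimum over a single saddle to a second. Values are gas-phase electronic energy, measured from the first minimum. On that scale the path crosses a saddle point 12.8 kcal/mol above the start. The path was followed from one initial conformer. The second minimum sits 1.0 kcal/mol above the first, and the path from there crosses a return barrier of 11.8 kcal/mol. At the saddle point C9 faces C5 and C8 faces C2. At the saddle point the twist of one ring against the other comes to 4°; it is about 60° in the first minimum and about 60° in the second minimum. The dihedral angle C9-C7-C11-C2 is -175° in the transition structure. On the edge where C9 faces C5, the closest contact at the saddle point is N6···H5 at 2.01 Å, and on the edge where C8 faces C2, the closest contact at the saddle point is H8···O10 at 1.93 Å. In the first minimum C7-C11 is 1.49 Å, at the transition state 1.51 Å, in the second minimum 1.49 Å. The angle C7-C11-C2 is 121° in the first minimum, 125° in the transition state and 121° in the second minimum. C9-N6 turns as well on the way. The passage with C9 facing C2 was not computed. The guess of 60° for the twist at the start met the computed value. The potential imitates ωB97M-V with def2-TZVPD. The forecast of 14.0 kcal/mol for the barrier was 1.2 kcal/mol too high.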